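The ring of `CC(C)C[C:9]1=[C:8](Cl)[C:5](=[O:10])[C:2](=[O:4])[O:7]1` has five members, four carbons and one oxygen, and walking round it gives O7, C2, C5, C8, C9 and back to O7. An isobutyl group stands on C9, which also carries the ring oxygen O7, and a chlorine stands on the neighbouring C8. A drawn double bond joins C8 and C9. The other two ring carbons are adjacent carbonyl carbons. C2 bears O4 and is tied to O7, so its carbonyl belongs to a cyclic ester, while C5 bears O10 and stands between C2 and C8 as a ketone carbonyl.

The step as drawn is `CC(C)C[C:9]1=[C:8](Cl)[C:5](=[O:10])[C:2](=[O:4])[O:7]1>>CC(C)C[C:9]([C:8](Cl)=[C:5]=[O:10])=[O:7].[C-:2]#[O+:4]`. Read from left to right, the equation takes C2 and its oxygen O4 out of the ring as carbon monoxide, `[C-:2]#[O+:4]`. C2 has two ring bonds, O7-C2 and C2-C5, and both break, so two bonds break and none forms. What is left of the ring is an open chain, `CC(C)C[C:9](=[O:7])[C:8](Cl)=[C:5]=[O:10]`, running from O7 through C9, C8 and C5 to O10. O7 now has C9 as its one partner, and O7-C9 rises to a double bond, which makes C9 a ketone carbon that still bears the isobutyl group. C8-C9 drops to a single bond. C5-C8 rises to a double bond, and C5 is then the central carbon of a ketene, with double bonds to C8 and to O10. The bonds to the chlorine and to the isobutyl group are the same on both sides of the equation.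

The drawn equation fixes which bonds differ between its two sides. It gives no height for the barrier between them. How high, then, is the barrier of this step?

Energies are electronic, at B3LYP-D3(BJ)/def2-SVP; the barrier is counted from the minimum at the reactant end of the path; each number in a solvent rests on single points at the gas-phase geometries and is set against the gas phase; 0.5 kcal/mol or less counts as about the same. The calculation finds a barrier of 30.7 kcal/mol in the gas phase. In the conductor-like model acetonitrile raises the barrier by 3.6 kcal/mol and toluene raises it by 2.0 kcal/mol. In SMD acetonitrile raises the barrier by 5.2 kcal/mol and toluene raises it by 3.2 kcal/mol. The two continuum models part most for acetonitrile: SMD gives a barrier 1.6 kcal/mol higher than the conductor-like model. Charges are IAO charges. The labelled atoms are the ring carbons C2, C5, C8 and C9, the ring oxygen O7 and the carbonyl oxygens O4 and O10; at them O7-C2 and C2-C5 break, O7-C9 and C5-C8 rise to double bonds, C8-C9 drops to a single bond, and C2-O4 ends as the triple bond of carbon monoxide. Signs aside, the labelled atoms bear about as much charge at the transition state as at the reactant end of the path: within 0.10 e. Take the 8,461 steps computed alike whose labelled atoms bear about as much charge, signs aside, at the transition state, within 0.10 e: in every 100 of them acetonitrile in the conductor-like model lowers the barrier in 54, leaves it about the same in 33 and raises it in 13; this step is among the 13 with the higher barrier; in SMD acetonitrile raises this step's barrier.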